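Note to self, on this one case. The forecaster saw the structures, the bonds that change, the level, the medium and what was asked. It saw no number of the calculation.

The step as drawn: `C/[N:8]=[N+:3](\C)[N-:7]C(=O)C(F)(F)F.c1csc([C:5]#[CH:4])c1>>C[N:8]1[N:3](C)[N:7](C(=O)C(F)(F)F)[C:5](c2cccs2)=[CH:4]1`.

As drawn, from left to right, this step is a 1,3-dipolar cycloaddition of an azimine to an alkyne.

Partner A is `C/[N:8]=[N+:3](\C)[N-:7]C(=O)C(F)(F)F`, which bears N3, N7 and N8, and partner B is `[CH:4]#[C:5]c1cccs1`, which bears C4 and C5.

Reading the drawing: N8, N3 and N7 form a chain with N3 in the middle. N3 carries a formal plus charge and N7 a formal minus charge. N8 is double bonded to N3. Methyl groups sit on N8 and N3, and the trifluoroacetyl group sits on N7. In the alkyne, C4 carries a hydrogen and C5 carries the thiophene ring. Two bonds form, N8-C4 and N7-C5, and the product holds a ring of five atoms. N8-N3 is drawn single in the product, and C4-C5 is drawn double there.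

The forecaster reasoned from the structures alone. It thought the nitrogen-rich dipole would be a fairly willing partner. It expected the trifluoroacetyl group to pull electron density from N7 and to raise the barrier. It expected the thienyl ring on C5 to lower the acceptor orbital of the alkyne and to help the attack. It argued that an alkyne should be a poorer partner than an alkene, given the less favourable overlap of its in-plane pi bond. The forecaster weighed these points into one guessed number for the barrier above the complex of the two partners.

For the two distances, the forecaster reasoned that two things should compete. The anionic N7 should lead on electronic grounds, so N7-C5 should be the more advanced bond. The trifluoroacetyl group and the thienyl ring should resist very close approach at that end, while N8-C4 would involve only a methyl and a hydrogen. The forecaster concluded that N7-C5 would be the shorter bond by a limited margin. It pictured both distances as still short of final bond lengths and the alkyne as only beginning to bend, so the transition state should sit centrally along the path.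

Now the energies. One convention covers them: energies are given in free energy (low modes after Grimme, 1 atm) at ωB97M-V/def2-TZVP//B3LYP-D3(BJ)/def2-SVP in the gas phase, unless something else is named, and a barrier is counted from the complex of the two partners.

For this step the calculation arrives at a barrier of 20.4 kcal/mol in free energy (low modes after Grimme, 1 atm) above the complex of the two partners at ωB97M-V/def2-TZVP//B3LYP-D3(BJ)/def2-SVP in the gas phase.

The blind forecast of 22.0 kcal/mol for the barrier in free energy (low modes after Grimme, 1 atm) above the complex of the two partners at ωB97M-V/def2-TZVP//B3LYP-D3(BJ)/def2-SVP in the gas phase lies 1.6 kcal/mol over the calculated value and counts as a hit.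

Across the whole path there is a reaction energy in free energy (low modes after Grimme, 1 atm) between the minima at the two ends of the path at ωB97M-V/def2-TZVP//B3LYP-D3(BJ)/def2-SVP in the gas phase that comes to -43.9 kcal/mol.

Next, the geometry of the saddle point, with the end that carries the methyl group and the hydrogen. The optimised structure has an N8-C4 distance of 1.99 Å at the transition state.

The forecast of 2.35 Å for N8-C4 is 0.36 Å longer than the calculated value.

Then the other new bond. The same structure has an N7-C5 distance of 2.42 Å.

The forecast of 2.15 Å for N7-C5 is 0.27 Å shorter than the calculated value. The guess that N7-C5 would be the shorter, more advanced bond does not hold: N8-C4 is the shorter of the two.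

For scale, the finished ring has an N8-C4 distance of 1.39 Å at the product end of the path and an N7-C5 distance of 1.46 Å.

Along the path the bonds change in one stage.

A word on the bookkeeping for what comes next: bond orders are Wiberg bond orders in the IAO basis and charges are IAO charges, at B3LYP-D3(BJ)/def2-SVP.

At the saddle point the calculation has a bond order of 0.41 for N8-C4 at the transition state and a bond order of 0.20 for N7-C5. The three bonds already present in the partners stand at a bond order of 1.32 for N8-N3, a bond order of 1.24 for N3-N7 and a bond order of 2.37 for C4-C5.

N8-C4 has covered 36% of the way to its product bond order, and N7-C5 has covered 21% of the way to its product bond order.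

On average the two forming bonds stand at 28% of their change in bond order.

The blind forecast that the transition state would be central does not hold: the saddle point is early.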